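`C[C:3](=[O:6])[O:9][CH2:1][CH2:4]c1ccc(Br)cc1`

The bonds to be made and broken, H4-O6 on the one hand and H4-C4 and C1-O9 on the other, are read off the reaction as drawn, `C[C:3](=[O:6])[O:9][CH2:1][CH2:4]c1ccc(Br)cc1>>C[C:3]([OH:6])=[O:9].Brc1ccc([CH:4]=[CH2:1])cc1`. As drawn, from left to right, this step is an ester pyrolysis (syn elimination of an acid from a carboxylic or carbonic ester). The reactant, `C[C:3](=[O:6])[O:9][CH2:1][CH2:4]c1ccc(Br)cc1`, is an acetate ester, and one reactant molecule gives two product molecules. All three species are neutral, with no formal charge. In the ester group, C3 is the carbonyl carbon and bears a methyl group, O6 is the doubly bonded oxygen, and O9 is the singly bonded oxygen. O9 links C3 to C1, a methylene carbon, and C1 is joined to C4, a further methylene carbon. C4 bears H4, one other hydrogen and a benzene ring, and that ring carries a bromine atom para to C4. H4 and O6 belong to the same molecule, and the step needs no second reactant. One bond forms and two break, and three others change their order: C4-C1 rises to a double bond, O9-C3 rises to a double bond, and C3-O6 drops to a single bond. The bonds to the methyl group, the bromine atom and the benzene ring stand outside these changes. At the saddle point, the reacting atoms H4, C4, C1, O9, C3 and O6 form a ring of six atoms. Acetic acid, `C[C:3](=[O:9])[OH:6]`, has the new H4-O6 bond, with O6 now a hydroxyl oxygen and O9 now the carbonyl oxygen on C3. Para-bromostyrene, `[CH2:1]=[CH:4]c1ccc(Br)cc1`, has the new double bond C4-C1: C4 now bears one hydrogen and the benzene ring, and C1 bears two hydrogens and no oxygen. Counted from the reactant at its lowest located minimum; in this class one molecule passes through the saddle point; all at B3LYP-D3(BJ)/def2-SVP in the gas phase, the geometries and harmonic frequencies too. Added here is the change in zero-point energy, the energy that a molecule's vibrations keep even at absolute zero. A correction of -4.7 kcal/mol leads from 45.1 kcal/mol in electronic energy to 40.4 kcal/mol with zero-point energy. 208 reactions counted for the class: a median correction of -4.7 kcal/mol, four in five between -5.1 kcal/mol and -4.2 kcal/mol. For a further reaction of the class: its electronic barrier less 4.7 kcal/mol, margin 0.5 kcal/mol: enough in at least four of five counted reactions. 45.1 kcal/mol less 4.7 kcal/mol leaves 40.4 kcal/mol; computed: 40.4 kcal/mol; the gap, 0.0 kcal/mol, lies inside the margin.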